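Drawn out, the cyanomethyl member of this pair reads `c1ccc([C:8]#[N+:6][S-:5])cc1.N#CC[CH:3]=[CH2:9]>>N#CC[C@@H:3]1[C:8](c2ccccc2)=[N:6][S:5][CH2:9]1`. In `[S-:5][N+:6]#[C:8]c1ccccc1`, the phenyl ring sits on C8, and N6 links C8 to S5. In `[CH2:9]=[CH:3]CC#N`, C9 is the terminal methylene end of the alkene, and C3 carries the group that varies. Two bonds form, C8-C3 and S5-C9. The product `N#CC[C@H:3]1[CH2:9][S:5][N:6]=[C:8]1c1ccccc1` holds a five-membered ring. The other member carries a methyl group on C3 in place of the cyanomethyl group, and nothing else differs. The change therefore stands directly on an atom that gains a bond, while one methylene separates the cyano group from C3.

The forecaster reasoned that the cyano group would act on the alkene by induction through that methylene and by its dipole. It reasoned that the strongest frontier interaction would be between the dipole's filled orbital and the alkene's empty orbital. Pulling density out of the alkene should lower that empty orbital and tighten the interaction, whereas a methyl group should push density in and weaken it. The forecaster thought that a through-space contact of the polar cyano group might help in the same direction. The forecaster reasoned that the saturated carbon would limit the effect. The forecaster expected the cyanomethyl member to have the lower barrier, and it guessed a figure for the gap between the two.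

What follows is electronic energy at ωB97M-V/def2-TZVP on geometries from B3LYP-D3(BJ)/def2-SVP in the gas phase, with each barrier counted from the separated molecules, wherever nothing else is named. On the direction of the effect, the blind forecast that the cyanomethyl member would have the lower barrier holds: the barrier in electronic energy above the separated molecules at ωB97M-V/def2-TZVP//B3LYP-D3(BJ)/def2-SVP in the gas phase for the cyanomethyl member, 9.3 kcal/mol, is lower than that for the methyl member, 10.7 kcal/mol. The blind forecast of 1.2 kcal/mol for the gap by which the cyanomethyl member would lie below the other, both barriers taken in electronic energy above the separated molecules at ωB97M-V/def2-TZVP//B3LYP-D3(BJ)/def2-SVP in the gas phase, came out 0.2 kcal/mol too small, which counts as a hit. Across the pair, the barrier in electronic energy above the separated molecules at ωB97M-V/def2-TZVP//B3LYP-D3(BJ)/def2-SVP in the gas phase of the cyanomethyl member lies 1.4 kcal/mol below that of the methyl member.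

C3 carries the changed group. The bond to look at next is C8-C3, and with it S5-C9 at the other carbon of the alkene. The optimised structure has C8-C3 at 2.26 Å and S5-C9 at 2.64 Å at the transition state of the cyanomethyl member, and the methyl member shows C8-C3 at 2.27 Å and S5-C9 at 2.71 Å at the transition state of the methyl member. For the sulfur-carbon bond alone, S5-C9 at the transition state of the methyl member, 2.71 Å, is longer than that bond at the transition state of the cyanomethyl member, 2.64 Å.

The next question is how far the bonds have come. Bond orders are Wiberg bond orders in the IAO basis, at B3LYP-D3(BJ)/def2-SVP. The two members are about the same in the C8-C3 distance, the mean share of their change in bond order that the two forming bonds have made and the synchronicity, all at the transition state. At the transition state of the cyanomethyl member, S5-C9 and C8-C3 are about equally far along. On the position along the path, the transition state is early in both members.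

At the end of the step, the reaction energy in electronic energy between the separate, relaxed molecules of the two sides at ωB97M-V/def2-TZVP//B3LYP-D3(BJ)/def2-SVP in the gas phase for the methyl member, -51.5 kcal/mol, and that for the cyanomethyl member, -52.1 kcal/mol, are about the same. For comparison, the barrier in electronic energy above the separated molecules at B3LYP-D3(BJ)/def2-SVP in the gas phase for the cyanomethyl member, 5.0 kcal/mol, is lower than that for the methyl member, 6.4 kcal/mol.

Does the S5-C9 distance go along with the barrier in this pair?

In this pair the lower barrier in electronic energy above the separated molecules at ωB97M-V/def2-TZVP//B3LYP-D3(BJ)/def2-SVP in the gas phase goes with the shorter S5-C9 distance at the transition state.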